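In `C[CH2:3][C@H:9](C=O)[N+:7](C)(C)[O-:1]>>C/[CH:3]=[CH:9]/C=O.C[N:7](C)[OH:1]` one bond has to be made, H3-O1, and two have to be broken, H3-C3 and C9-N7. The step drawn here, read from left to right, is a Cope elimination. The reactant `C[CH2:3][C@H:9](C=O)[N+:7](C)(C)[O-:1]` is an amine oxide: N7 bears a formal positive charge and two methyl groups, and O1, bonded to N7, bears a formal negative charge. C9 is a stereocentre carrying N7, C3, one hydrogen and an aldehyde group. C3 carries a methyl group and two hydrogens, one of them H3. The product side holds two neutral molecules. The first, `C/[CH:3]=[CH:9]/C=O`, is an unsaturated aldehyde in which C3-C9 rises to a double bond, drawn with the methyl group on C3 and the aldehyde group on C9 trans to each other; the stereocentre at C9 is gone. The second, `C[N:7](C)[OH:1]`, is a hydroxylamine with the former H3 on O1 and two methyl groups on N7.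

Only the level of the energy changes: the geometries are those of B3LYP-D3(BJ)/def2-SVP; by reaction energy is meant the difference between the separate, relaxed molecules of the two sides; the comparison is of electronic energies in the gas phase. For this step the calculation gives a reaction energy of -1.7 kcal/mol at B3LYP-D3(BJ)/def2-SVP and of -4.7 kcal/mol at B3LYP-D3(BJ)/def2-TZVP; the shift is -3.0 kcal/mol. In this class, with 61 steps counted, the median shift is -3.0 kcal/mol and eight of ten fall between -4.3 kcal/mol and -2.0 kcal/mol; this step, one of those counted, lies inside that span. For a further step of this class, the estimate of the reaction energy at B3LYP-D3(BJ)/def2-TZVP is the value at B3LYP-D3(BJ)/def2-SVP less 3.0 kcal/mol, with a margin of 1.3 kcal/mol, as far as that span reaches from the median; that margin is on the change of level alone. Worked on this step, -1.7 kcal/mol less 3.0 kcal/mol makes -4.7 kcal/mol: the value at B3LYP-D3(BJ)/def2-TZVP, to the tenth.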